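What would you think on seeing `CC1(CCO)CC1N` drawn beside `C=C(C)CCN` and `C=O`? The forecaster thought at once of a fragmentation in a single cyclic event, and it pictured the three-membered ring doing the job that a carbon-carbon double bond would otherwise do.

Let us put the labels on so that you can keep track: `C[C:3]1([CH2:1][CH2:7][OH:6])C[CH:5]1N>>C[C:3](C[CH2:5]N)=[CH2:1].[O:6]=[CH2:7]`. In the reactant, H6 sits on O6, O6 on C7, C7 on C1, C1 on C3, and C3 shares a ring bond with C5, the carbon that carries the amino group. Which bonds differ between the two sides? C5-H6 forms. O6-H6 breaks. C7-C1 breaks. C5-C3 breaks, and with it the three-membered ring is gone. In the products C7-O6 rises to a double bond, and C3-C1 rises to a double bond as well. Count the reacting atoms and you find six, so the transition state holds them in a ring of six.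

How did the forecaster get from there to a barrier? It reasoned that opening the small ring should give back a good deal of energy. It also reasoned that a six-membered array would let bond breaking and bond making share the cost, so that the step should be cheaper than any homolysis done in separate steps. On the other side of the ledger, the forecaster judged the departing carbonyl fragment a poor partner, and it thought the ring bond would take up a hydrogen less readily than a true alkene. The amino group on C5 was expected to give no real help, while the methyl group on C3 was expected to steady the new double bond a little.

And the geometry? The forecaster expected an uneven saddle point. It pictured the chain bond between C7 and C1 as much stretched there, and it pictured the hydroxyl bond to H6 as only a little lengthened, with the hydrogen part of the distance to C5. Overall the bonding changes should be about evenly split between the two sides, so the forecaster expected a central transition state.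

Now to the calculation, geometry first. The saddle point shows lengths of 1.27 Å for C5-H6 and 1.34 Å for O6-H6 and 1.69 Å for C7-C1 and 2.14 Å for C5-C3 at the transition state. For what comes next you need a convention: the bond orders are of Wiberg's kind, in the IAO basis and the charges are IAO charges, at B3LYP-D3(BJ)/def2-SVP on the data set's geometries. How far has each bond come? On the two bonds to hydrogen, C5-H6 has made 58% of its change in bond order at the transition state, and O6-H6 has made 61% of its change in bond order. On the two carbon-carbon bonds, C5-C3 has made 71% of its change in bond order, and C7-C1 has made 22% of its change in bond order. Set these two side by side: the bond order of C5-C3 at the transition state, 0.27, is smaller than that of C7-C1, 0.77. For the whole picture, on average the four forming and breaking bonds stand at 53% of their change in bond order at the transition state.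

What about the energies? A word on bookkeeping: energies are given in electronic energy at B3LYP-D3/TZVP in the gas phase, unless something else is named, and a barrier is counted from the reactant as the data set optimised it on its own. The RGD1 data set reports no path followed from this saddle point at a DFT level; it assigned the saddle point to this reaction with a trained classifier; the energies, at B3LYP-D3/TZVP, are the set's own, and the bond orders and charges are ours, at B3LYP-D3(BJ)/def2-SVP on the set's geometries. The calculation gives a 46.6 kcal/mol barrier in electronic energy at B3LYP-D3/TZVP in the gas phase (above the reactant as the data set optimised it on its own). Between the two sides it gives a 4.8 kcal/mol reaction energy in electronic energy at B3LYP-D3/TZVP in the gas phase (between the molecules of the two sides, each as the data set optimised it on its own). For the way back it gives a reverse barrier of 41.8 kcal/mol in electronic energy at B3LYP-D3/TZVP in the gas phase (above the separate products, each as the data set optimised it on its own).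

Now go through the items one at a time. On the barrier: the blind forecast of 36.0 kcal/mol for the barrier in electronic energy at B3LYP-D3/TZVP in the gas phase (above the reactant as the data set optimised it on its own) lies 10.6 kcal/mol under the calculated value. On the hydroxyl bond: the blind forecast of 1.20 Å for O6-H6 at the transition state is 0.14 Å shorter than the calculated value and counts as a hit. On the chain bond: the forecast of 2.05 Å for C7-C1 is 0.36 Å longer than the calculated value. On the place of the saddle point between the two sides: the blind forecast that the transition state would be central holds: the saddle point is central.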